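`C[C:7](C)=[N+:9](C1CC1)[BH3-:8]>>C[CH:7](C)[N:9](C1CC1)[BH2:8]`

`COC[N+:9]([BH3-:8])=[C:7](C)C>>COC[N:9]([BH2:8])[CH:7](C)C`

Each of the two reactions drawn here, read from left to right, is a hydride shift from boron to carbon in the Lewis adduct of a borane and an imine.

The reacting core is the same in the cyclopropyl member and the methoxymethyl member: B8 bears three hydrogens, H8 among them, and a formal negative charge; N9 is bonded to B8 and bears a formal positive charge; C7 carries two methyl groups and is double-bonded to N9. In both reactions the H8-C7 bond forms, the B8-H8 bond breaks, and C7-N9 drops to a single bond. The one group that is changed stands on N9: a cyclopropyl ring, attached through one ring carbon, in the cyclopropyl member, and a methoxymethyl group, attached through its methylene carbon, in the methoxymethyl member. N9 is thus directly bonded to C7 and B8, the two atoms between which H8 is exchanged. Each product is uncharged, with N9 bearing a boron with two hydrogens, an isopropyl group built on C7, and the group of its member.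

Which barrier is the lower is said only for gaps over 1.0 kcal/mol; one set of geometries, from B3LYP-D3(BJ)/def2-SVP, serves both kinds of energy, and the harmonic frequencies come from there too; the zero of both barriers is the reactant at its lowest located minimum; the barriers are told at B3LYP-D3(BJ)/def2-SVP, in the gas phase, all of them; for the free energies every molecule counts as an ideal gas at 1 atm and 298.15 K.

In electronic energy the calculation gives 25.4 kcal/mol for the cyclopropyl member and 26.0 kcal/mol for the methoxymethyl member; at 0.6 kcal/mol apart the two are too close to call.

In free energy one finds a barrier of 24.9 kcal/mol for the cyclopropyl member and of 26.2 kcal/mol for the methoxymethyl member; the cyclopropyl member's is the lower by 1.3 kcal/mol.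

From electronic energy to free energy the cyclopropyl member's barrier moves by -0.5 kcal/mol and the methoxymethyl member's by +0.2 kcal/mol; taken as the methoxymethyl member's barrier less the cyclopropyl member's, the gap is +0.6 kcal/mol in electronic energy and +1.3 kcal/mol in free energy, a move of 0.7 kcal/mol.

Across 115 counted pairs of 80 reactions in this class, 0.7 kcal/mol is the median size of a barrier's move and 0.6 kcal/mol that of a gap's; eight of ten gaps move by 1.3 kcal/mol or less; of the 75 pairs whose gap is called in electronic energy, the order is kept in free energy by 66, turned round by none and too close to call for 9; this pair is among those counted.

When a further pair of the class is taken up, the gap in free energy is estimated as the gap in electronic energy, plus or minus 1.3 kcal/mol in eight cases of ten; against a gap's 0.6 kcal/mol, a barrier's own median move is 0.7 kcal/mol: more, but not twice as much; what is counted is how the change of the kind of energy carries through a pair, not the error of the harmonic treatment.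

With 0.7 kcal/mol, the move of this pair's gap lies within the 1.3 kcal/mol that eight of ten keep; the order of the two is too close to call in electronic energy and called in free energy, with the cyclopropyl member the lower.

How often such an estimate holds was counted on some computed cases of the class; for further cases it may hold less often.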